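`C[Si](C)(C)CC[c:6]1[n:1][n:9][n:5](C)[n:2]1`

A: Start with what is drawn. The ring has five atoms: C6, N1, N9, N5 and N2. C6 carries a two-carbon chain that ends in a trimethylsilyl group, and N5 carries a methyl group. N1, N9 and N2 bear no substituent.

B: Show me the step.

A: Here it is: `C[Si](C)(C)CC[c:6]1[n:1][n:9][n:5](C)[n:2]1>>C[Si](C)(C)CC[C:6]#[N+:2][N-:5]C.[N:9]#[N:1]`.

A: As drawn, from left to right, this step is a loss of dinitrogen from a 2,5-disubstituted tetrazole to a nitrile imine.

B: Which bonds are involved?

A: C6-N1 breaks and N5-N9 breaks. The drawn products show a triple bond between C6 and N2 and another between N9 and N1. N2 carries a formal positive charge in the open chain, and N5 a formal negative one.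

B: What would one expect from the structures alone?

A: The forecaster reasoned that the ring would have to pay back its stabilization before the fragments part. It expected the nitrile imine to be a high-energy partner. The forecaster reasoned that the chain on C6 and the methyl group on N5 would do little electronically.

B: And the two ring bonds that break?

A: The forecaster reasoned that N5-N9 would be the weaker bond. It expected N5-N9 to lengthen earlier, with C6-N1 following as the bond from C6 to N2 tightens.

B: Where would the saddle sit?

A: The forecaster expected a late transition state, since the electronic energy should climb strongly toward the products. It reasoned that one saddle and no intermediate well would mean a path in one stage.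

B: Then let us walk the path.

A: For what comes, the level is B3LYP-D3(BJ)/def2-SVP in the gas phase and the energies are given in electronic energy, unless something else is named; a barrier is counted from the minimum at the reactant end of the path. Also, the bond orders are of Wiberg's kind, in the IAO basis.

B: Where do C6-N1 and N5-N9 stand on the climb?

A: In the calculation, at 25% of the stretch of the path in which the bonds change the electronic energy at B3LYP-D3(BJ)/def2-SVP in the gas phase is 29.7 kcal/mol above the minimum at the reactant end of the path, with C6-N1 at 1.42 Å (bond order 1.12), N5-N9 at 1.78 Å (0.80).

B: How high is the saddle?

A: The calculation gives a barrier of 45.1 kcal/mol in electronic energy above the minimum at the reactant end of the path at B3LYP-D3(BJ)/def2-SVP in the gas phase. Beside it stands a barrier of 51.7 kcal/mol in electronic energy above the minimum at the reactant end of the path at ωB97M-V/def2-TZVP//B3LYP-D3(BJ)/def2-SVP in the gas phase. On the height, the blind forecast of 42.0 kcal/mol for the barrier in electronic energy above the minimum at the reactant end of the path at B3LYP-D3(BJ)/def2-SVP in the gas phase lies 3.1 kcal/mol under the calculated value.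

B: Where on the path does it lie?

A: The transition state lies at 56% of the stretch of the path in which the bonds change. The blind forecast that the transition state would be late holds: judged by how far the bond changes have come, the transition state is late.

B: And the sequence of N5-N9 and C6-N1 along the path?

A: N5-N9 is half changed at 35% of the stretch of the path in which the bonds change, and C6-N1 is half changed at 48% of that stretch. The blind forecast that N5-N9 would change before C6-N1 along the path has the numbers leaning for it: they put N5-N9 ahead, though not by enough on every measure for a firm call. As to the profile, the forecast that the path would run in one stage holds: the path runs in one stage.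

B: What is left of C6-N1 and N5-N9 past the saddle?

A: At 75% of the stretch of the path in which the bonds change the electronic energy at B3LYP-D3(BJ)/def2-SVP in the gas phase is 40.3 kcal/mol above the minimum at the reactant end of the path, with C6-N1 at 2.12 Å (bond order 0.22), N5-N9 at 2.27 Å (0.19). At 75% of that stretch the path is not yet at its end: the energy there lies 14.2 kcal/mol above the minimum at the product end of the path. For the whole step the calculation finds a reaction energy in electronic energy between the minima at the two ends of the path at B3LYP-D3(BJ)/def2-SVP in the gas phase that comes to 26.1 kcal/mol.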